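`COC(=O)[C:9]#[N+:6][N-:5]C.C[C:8](C1CC1)=[CH2:2]`

Five atoms make up the ring in which the bonds change: C9, N6 and N5 from one molecule, C8 and C2 from the other. The reaction as drawn is `COC(=O)[C:9]#[N+:6][N-:5]C.C[C:8](C1CC1)=[CH2:2]>>COC(=O)[C:9]1=[N:6][N:5](C)[CH2:2][C@@:8]1(C)C1CC1`. As drawn, from left to right, this step is a 1,3-dipolar cycloaddition of a nitrile imine to an alkene.

In the molecule with the ester group, C9 carries that group and is joined by a triple bond to N6, which bears a formal positive charge. N5, next to N6, bears a formal negative charge and a methyl group. In the alkene, C2 is a methylene end, joined by a double bond to C8, and C8 carries a methyl group and a cyclopropyl group.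

Two bonds form, C9-C8 and N5-C2. The new ring, read round from C9, runs C9, N6, N5, C2, C8 and back to C9. C8-C2 drops to a single bond, and C9-N6 is drawn as a double bond in the product. There C9 keeps the ester group and has N6 and C8 as ring neighbours, N5 is bonded to N6, C2 and its methyl group, and C8 has four carbon neighbours. Both formal charges are gone from the product as drawn.

For the numbers that come, energies are given in electronic energy at B3LYP-D3(BJ)/def2-SVP in the gas phase and a barrier is counted from the complex of the two partners, unless something else is named. For the bonds, the bond orders are of Wiberg's kind, in the IAO basis.

How far apart do C9 and C8, and N5 and C2, stand on the way up to the transition state? The point at 25% of the stretch of the path in which the bonds change has an electronic energy at B3LYP-D3(BJ)/def2-SVP in the gas phase of 11.0 kcal/mol above the complex of the two partners, with 2.43 Å for C9-C8 (bond order 0.17), 2.48 Å for N5-C2 (0.15).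

Where does the transition state lie? The transition state lies at 32% of the stretch of the path in which the bonds change.

How much of their change in bond order have C9-C8 and N5-C2 made at that saddle point? The two forming bonds have made 23% of their change in bond order at the transition state, on average: by that measure (under 40% early, over 60% late) it is early; where it lies on the way, in per cent of the stretch, is another measure.

How high is the saddle point? The path has a barrier that comes to 11.4 kcal/mol in electronic energy above the complex of the two partners at B3LYP-D3(BJ)/def2-SVP in the gas phase. Beside it stands a barrier that comes to 14.1 kcal/mol in electronic energy above the complex of the two partners at ωB97M-V/def2-TZVP//B3LYP-D3(BJ)/def2-SVP in the gas phase.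

Along the path the bonds change in one stage. What do the pairs C9 with C8 and N5 with C2 look like toward the close of that stretch? The point at 98% of the stretch of the path in which the bonds change has an electronic energy at B3LYP-D3(BJ)/def2-SVP in the gas phase of 39.5 kcal/mol below the complex of the two partners, with 1.63 Å for C9-C8 (bond order 0.92), 1.66 Å for N5-C2 (0.90).

At 98% of that stretch the path is not yet at its end: the energy there lies 20.4 kcal/mol above the minimum at the product end of the path. In the calculation the step has a reaction energy that comes to -59.9 kcal/mol in electronic energy between the minima at the two ends of the path at B3LYP-D3(BJ)/def2-SVP in the gas phase.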